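Here is the problem as it is set. We have the step `C[C:7]1([OH:4])C(O)[C:6](=[O:8])O[CH2:3]1>>C[C:7](C(O)[C:6]1([OH:8])O[CH2:3]1)=[O:4]`, one molecule on each side. How high is the barrier, and where does the transition state lie between reactant and product? For the convention, what follows is electronic energy at B3LYP-D3/TZVP in the gas phase wherever nothing else is named, with each barrier counted from the reactant as the data set optimised it on its own. The energies are the RGD1 data set's own, at B3LYP-D3/TZVP; the set assigned the saddle point to this reaction with a trained classifier and reports no path followed from it at a DFT level; bond orders and charges are ours, at B3LYP-D3(BJ)/def2-SVP on the data set's geometries.

We begin with the drawn structures. In the reactant, C7 carries a methyl group and the hydroxyl group O4-H4, and it is bonded to the ring methylene C3. C6 is the lactone carbonyl carbon with O8 as its oxygen. In the product, C7 is a ketone carbon, C6 carries the hydroxyl group O8-H4, and C3 and C6 share a three-membered ring with the ring oxygen. So C7-C3 breaks and C3-C6 forms. Likewise O4-H4 breaks and O8-H4 forms. C7-O4 rises to a double bond, and C6-O8 drops to a single bond. The reacting atoms make a ring of six at the saddle point.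

What would we guess from that alone? The forecaster reasoned that the carbon leaving C7 would be caught by C6 while O8 takes the proton in the same motion. It thought that a six-membered arrangement should be comfortable, but that a product with a three-membered ring and no lactone carbonyl should be much less stable than the reactant. The forecaster concluded that this should make the transition state late, with the proton expected close to O8 and stretched away from O4. For a neutral rearrangement that gives up a carbon-carbon bond, it expected a barrier above the range of ordinary intramolecular proton shifts.

Now the energies. For the balance of the two sides the calculation gives a reaction energy of 27.6 kcal/mol in electronic energy at B3LYP-D3/TZVP in the gas phase (between the molecules of the two sides, each as the data set optimised it on its own). For the climb itself the calculation gives a barrier of 75.2 kcal/mol in electronic energy at B3LYP-D3/TZVP in the gas phase (above the reactant as the data set optimised it on its own). On that number, the blind forecast of 48.0 kcal/mol for the barrier in electronic energy at B3LYP-D3/TZVP in the gas phase (above the reactant as the data set optimised it on its own) came out 27.2 kcal/mol too low. For the back reaction the calculation gives a 47.6 kcal/mol reverse barrier in electronic energy at B3LYP-D3/TZVP in the gas phase (above the product as the data set optimised it on its own).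

Next we ask where the atoms stand at the saddle point. The calculated geometry has lengths of 1.72 Å for C3-C6 and 1.54 Å for O8-H4 and 2.48 Å for C7-C3 and 1.05 Å for O4-H4 at the transition state. On the new bond to the proton, the forecast of 1.14 Å for O8-H4 came out 0.40 Å too short. On the old one, the forecast of 1.32 Å for O4-H4 came out 0.27 Å too long.

How far has each bond come? A word on terms: by bond order is meant the Wiberg bond order in the IAO basis, by charge the IAO charge, at B3LYP-D3(BJ)/def2-SVP on the data set's geometries. For the carbon pair, C7-C3 has made 76% of its change in bond order at the transition state, and C3-C6 has made 57% of its change in bond order. For the proton pair, O4-H4 has made 28% of its change in bond order, and O8-H4 has made 27% of its change in bond order. Comparing the two pairs, C3-C6 is further along than O4-H4 at the transition state. Over all four, the four forming and breaking bonds have made 47% of their change in bond order on average at the transition state, and the calculation assigns a synchronicity of 0.73 at the transition state. On the position, the transition state is central.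

The answer: a barrier of 75.2 kcal/mol in electronic energy at B3LYP-D3/TZVP in the gas phase (above the reactant as the data set optimised it on its own); a central transition state.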